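I start with what is drawn. In `CC[S-:3]` the sulfur S3 carries the negative charge and one ethyl group. In `C[CH2:8][Br:4]` the carbon C8 carries a methyl group, two hydrogens and the bromine Br4. The products are `CC[S:3][CH2:8]C` and `[Br-:4]`. S3-C8 forms. C8-Br4 breaks. That is the whole step, and the charge ends on the bromine.

Now, how high is the climb? The forecaster reasoned that a soft, polarizable thiolate should pair well with a soft leaving group. It reasoned that a primary carbon with one methyl group should leave the sulfur room to approach. It thought that a polar continuum would stabilise the small anion better than the diffuse transition state, and that this would push the barrier up. For the reaction energy, the forecaster argued that the new bond to sulfur should be stronger than the bond to bromine. It also thought that the sulfur anion is itself comparatively stable, so the release of energy should stay moderate.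

I need a convention before any energy: energies are given in electronic energy at ωB97M-V/def2-TZVP//B3LYP-D3(BJ)/ma-def2-SVP (with p functions on hydrogen) in a conductor-like polarizable continuum model of acetonitrile, unless something else is named, and a barrier is counted from the separated molecules; the geometries were optimised in that medium too. With that fixed, the saddle point has a barrier in electronic energy above the separated molecules at ωB97M-V/def2-TZVP//B3LYP-D3(BJ)/ma-def2-SVP (with p functions on hydrogen) in a conductor-like polarizable continuum model of acetonitrile that comes to 10.5 kcal/mol. On the height of this climb, the blind forecast of 12.0 kcal/mol for the barrier in electronic energy above the separated molecules at ωB97M-V/def2-TZVP//B3LYP-D3(BJ)/ma-def2-SVP (with p functions on hydrogen) in a conductor-like polarizable continuum model of acetonitrile came out 1.5 kcal/mol too high, which counts as a hit. The two sides of the step are joined by a -39.4 kcal/mol reaction energy in electronic energy between the separate, relaxed molecules of the two sides at ωB97M-V/def2-TZVP//B3LYP-D3(BJ)/ma-def2-SVP (with p functions on hydrogen) in a conductor-like polarizable continuum model of acetonitrile. The blind forecast of -16.0 kcal/mol for the reaction energy in electronic energy between the separate, relaxed molecules of the two sides at ωB97M-V/def2-TZVP//B3LYP-D3(BJ)/ma-def2-SVP (with p functions on hydrogen) in a conductor-like polarizable continuum model of acetonitrile came out 23.4 kcal/mol too high.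

Same saddle point, other kinds of energy. I take them one by one. Zero-point energy comes next: going from electronic energy to electronic energy with zero-point energy at B3LYP-D3(BJ)/ma-def2-SVP (with p functions on hydrogen) in a conductor-like polarizable continuum model of acetonitrile moves the barrier, counted from the separated molecules, by 0.2 kcal/mol, which counts as about the same. Then enthalpy: going from electronic energy to enthalpy at B3LYP-D3(BJ)/ma-def2-SVP (with p functions on hydrogen) in a conductor-like polarizable continuum model of acetonitrile moves the barrier, counted from the separated molecules, by 0.2 kcal/mol, which counts as about the same. Then the harmonic free energy, where going from electronic energy to free energy (harmonic, 1 atm) at B3LYP-D3(BJ)/ma-def2-SVP (with p functions on hydrogen) in a conductor-like polarizable continuum model of acetonitrile raises the barrier, counted from the separated molecules, by 9.7 kcal/mol. I commit to that and move to the soft vibrations. The treatment after Grimme places each vibration's entropy between that of a harmonic oscillator and that of a free rotor, closer to the rotor the softer the vibration, while zero-point energy and enthalpy stay harmonic. With it, going from electronic energy to free energy (low modes after Grimme, 1 atm) at B3LYP-D3(BJ)/ma-def2-SVP (with p functions on hydrogen) in a conductor-like polarizable continuum model of acetonitrile raises the barrier, counted from the separated molecules, by 10.7 kcal/mol. Changing the standard state as well, I arrive at a barrier in free energy (low modes after Grimme, 1 M) above the separated molecules at ωB97M-V/def2-TZVP//B3LYP-D3(BJ)/ma-def2-SVP (with p functions on hydrogen) in a conductor-like polarizable continuum model of acetonitrile that comes to 19.3 kcal/mol.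

One question is left. From where do I count? The two partners can form a complex, and that is a second zero. From there the calculation finds a barrier in electronic energy above the complex of the two partners at ωB97M-V/def2-TZVP//B3LYP-D3(BJ)/ma-def2-SVP (with p functions on hydrogen) in a conductor-like polarizable continuum model of acetonitrile that comes to 13.8 kcal/mol. At the level of the geometries, counted from the complex of the two partners the barrier in electronic energy at B3LYP-D3(BJ)/ma-def2-SVP (with p functions on hydrogen) in a conductor-like polarizable continuum model of acetonitrile is 3.0 kcal/mol higher than counted from the separated molecules. One caution: in a basis of this size each partner borrows the other's basis functions once the two are close, which lowers the complex and the transition state by a few kcal/mol against the separated molecules (basis-set superposition).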